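Begin at the reactant end of the path, before any bond has started to change. Here you have the whole step, with its labels: `C[n:1]1[n:5][n:8][c:9](-c2ccc(-c3ccc(Br)cc3)cc2)[n:2]1>>C[N-:1][N+:2]#[C:9]c1ccc(-c2ccc(Br)cc2)cc1.[N:5]#[N:8]`. As drawn, from left to right, this step is a loss of dinitrogen from a 2,5-disubstituted tetrazole to a nitrile imine.

What do you see on the left? You see one molecule, `C[n:1]1[n:5][n:8][c:9](-c2ccc(-c3ccc(Br)cc3)cc2)[n:2]1`, and at its centre stands a five-membered ring of four nitrogens and one carbon. Walk round that ring by the labels. You start at N1, step to N5, on to N8, then to C9, the one carbon, then to N2, and from N2 back to N1.

Which of these atoms carry anything outside the ring? Two of them do. N1 bears a methyl group. C9 bears a benzene ring, the para position of that benzene ring holds a second benzene ring, and this outer ring has a bromine atom at its own para position. N5, N8 and N2 bear no group at all. The two substituted ring atoms, N1 and C9, are therefore linked on one side by N2 alone and on the other by the pair N5 and N8.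

Now, what has to happen to reach the right-hand side? Two bonds break: C9-N8 and N1-N5. No new pair of atoms is joined in this step. Those two cuts take the pair N5 and N8 out of the ring, and that pair leaves as dinitrogen, `[N:5]#[N:8]`, with N5-N8 drawn as a triple bond.

What stays behind? An open chain stays behind, `C[N-:1][N+:2]#[C:9]c1ccc(-c2ccc(Br)cc2)cc1`. Read it from the methyl end: the methyl group is still on N1, N1 is joined to N2, N2 is joined to C9, and C9 still carries the same aryl group with its bromine atom. Now look at the formal charges. N1 is drawn with a minus charge, N2 is drawn with a plus charge, and C9-N2 is drawn as a triple bond. All five ring atoms take part in the change: each of them stands at one end of a bond on the list of four that you have just read.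

Counted from the minimum at the reactant end of the path, the energies are electronic, at B3LYP-D3(BJ)/def2-SVP in the gas phase; how far a bond has come is measured by the share made of its change in Wiberg bond order from end to end of the path. 44.1 kcal/mol up to the saddle point, +25.4 kcal/mol from end to end of the path. At the saddle point C9-N8 measures 1.83 Å (bond order 0.50) and N1-N5 measures 2.15 Å (bond order 0.33). At the saddle point the two breaking bonds have come 69% of their way on the mean; its class, 74 steps computed alike, has a median of 68%, with eight of ten from 67% to 71%: this step lies inside that span. Cut in two at their median reaction energy, +20.4 kcal/mol, these steps stand so: the less uphill half has its saddle points at a median of 68%, the other half at 69%: within a point of each other: in this class the two halves do not part; this step is of the more uphill half. Three classes computed alike, in the order of their median reaction energies, each with that median and with the median of how far the bonds have come at its saddle points: a 1,3-dipolar cycloaddition of an azomethine ylide to an alkene, 258 steps: -43.0 kcal/mol, 27%; a [2+2] cycloaddition of a ketene with a carbonyl compound to a beta-lactone, 342 steps: -30.7 kcal/mol, 34%; this step's class, 74 steps: +20.4 kcal/mol, 68%. Within 3 points of the median of this step's class: there lie eight of ten or more of its steps, and so much a next step of the class has to allow for.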